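Step to look at, groups first: `F[C:6]F.Br[C:4]1=[CH:3]CCC1>>F[C:6]1(F)[C@@:4]2(Br)CCC[C@@H:3]12`. Two fluorines sit on C6, a bromine on C4 and a hydrogen on C3, and a ring methylene group stands next to each of C4 and C3. The step drawn here, read from left to right, is an addition of a singlet carbene to an alkene (cyclopropanation). Left side, two molecules. One, `F[C:6]F`, is difluorocarbene, a single carbon with only two bonds drawn to it and no formal charge. The other, `Br[C:4]1=[CH:3]CCC1`, is a bromocyclopentene, a five-membered carbon ring holding one double bond. Right side, one molecule: `F[C:6]1(F)[C@@H:3]2CCC[C@@:4]21Br`, a bicyclic compound in which a three-membered ring shares an edge with the five-membered ring. C6-C4 is a new bond and C6-C3 is a new bond, both ending at C6. C4-C3 drops to a single bond, and that is the shared edge. No bond breaks as drawn, and no atom leaves. The product drawing marks C4 and C3 as stereocentres. The class is one in which two molecules become one; the level is B3LYP-D3(BJ)/def2-SVP in the gas phase, for geometries and harmonic frequencies too; for both reaction energies the reactant side's energy is taken off the product side's: a difference between the separate, relaxed molecules of the two sides; 298.15 K, every species an ideal gas at 1 atm. For this step the calculation gives a reaction energy of -53.6 kcal/mol in electronic energy and of -36.6 kcal/mol in free energy: its correction is +17.0 kcal/mol. Two molecules end as one, so free motion has turned into vibration: the entropy term alone comes to +13.9 kcal/mol; zero-point energy and thermal enthalpy make up the other +3.1 kcal/mol of the correction. Over 22,021 computed steps of every class in which two molecules become one (up to 28 non-hydrogen atoms), the correction has a median of +18.1 kcal/mol, and four in five lie between +16.1 kcal/mol and +19.7 kcal/mol; a step of an unknown class can go by this: add 18.1 kcal/mol to its electronic reaction energy, give or take 2.0 kcal/mol. The margin is too narrow for some kinds of joining, though, whose correction is only about 15 kcal/mol. Within the class, over 134 counted steps, the correction has its median at +16.7 kcal/mol; +16.1 kcal/mol to +17.2 kcal/mol holds four of five; this step lies inside that range. For a further step of the class: add 16.7 kcal/mol to its electronic reaction energy to obtain the one in free energy; margin 0.6 kcal/mol, that range's farthest reach from its median; it is the correction's spread that the margin measures: how accurate the reaction energy is at this level is another matter. The coarser rule, worked on this step, gives -35.5 kcal/mol where the calculation has -36.6 kcal/mol: 1.1 kcal/mol apart, inside the coarser rule's margin of 2.0 kcal/mol. Worked with the class's median, -53.6 kcal/mol plus 16.7 kcal/mol comes to -36.9 kcal/mol, 0.3 kcal/mol from the computed -36.6 kcal/mol, inside the class's margin of 0.6 kcal/mol; on this step the class's rule is the closer of the two.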